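How much does the barrier of this step depend on the level of theory?

Let us begin with the groups around the reacting atoms in the step as drawn: `C[Si:4](C)(C)[C@@H:5]1[CH:1]=[CH:7][CH:8]=[C:2]1OC(F)(F)F>>C[Si:4](C)(C)[C@:2]1(OC(F)(F)F)[CH:5]=[CH:1][CH:7]=[CH:8]1`. On the left, C5 carries a hydrogen and the trimethylsilyl group, and its ring neighbour C2 carries the trifluoromethoxy group. Both atoms belong to a five-membered ring. On the right, C2 carries the silyl group and the trifluoromethoxy group, and C5 has kept its hydrogen. So Si4-C2 forms and Si4-C5 breaks. Around the ring, C5-C1 rises to a double bond, C8-C7 rises to a double bond, C2-C8 drops to a single bond and C7-C1 drops to a single bond.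

The step drawn here, read from left to right, is a [1,5]-sigmatropic shift of a silyl group around a cyclopentadiene ring.

Two questions are open now. How high is the saddle point between these two minima, and what lies between the two sides in energy? And what do other levels give for that same saddle point?

The saddle point and the minima on both sides were optimised at B3LYP-D3(BJ)/def2-SVP, in the gas phase, and every other level below is a single point on those structures. Barriers are counted from the reactant at its lowest located minimum; unless something else is named they are given in electronic energy, in the gas phase, at B3LYP-D3(BJ)/def2-SVP. For the climb from the left side to the saddle point, the calculation has a barrier in electronic energy above the reactant at its lowest located minimum at B3LYP-D3(BJ)/def2-SVP in the gas phase that comes to 20.1 kcal/mol. The step as a whole carries a reaction energy of 7.2 kcal/mol in electronic energy between the separate, relaxed molecules of the two sides at B3LYP-D3(BJ)/def2-SVP in the gas phase.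

The single points come next, beginning with the level that keeps the same basis set. This one delivers a barrier in electronic energy above the reactant at its lowest located minimum at B3LYP/def2-SVP//B3LYP-D3(BJ)/def2-SVP in the gas phase that comes to 20.5 kcal/mol. Beside it stands a reaction energy of 7.9 kcal/mol in electronic energy between the separate, relaxed molecules of the two sides at B3LYP/def2-SVP//B3LYP-D3(BJ)/def2-SVP in the gas phase. In electronic energy in the gas phase, the change from B3LYP-D3(BJ)/def2-SVP to B3LYP/def2-SVP//B3LYP-D3(BJ)/def2-SVP moves the barrier, counted from the reactant at its lowest located minimum, by 0.5 kcal/mol, which counts as about the same.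

Next comes a different functional, taken through two basis sets one after the other. With the first basis set, the calculation reports a barrier in electronic energy above the reactant at its lowest located minimum at M06-2X/6-31G(d)//B3LYP-D3(BJ)/def2-SVP in the gas phase that comes to 18.0 kcal/mol. For the two sides, there is a reaction energy of 7.0 kcal/mol in electronic energy between the separate, relaxed molecules of the two sides at M06-2X/6-31G(d)//B3LYP-D3(BJ)/def2-SVP in the gas phase. In electronic energy in the gas phase, the change from B3LYP-D3(BJ)/def2-SVP to M06-2X/6-31G(d)//B3LYP-D3(BJ)/def2-SVP lowers the barrier, counted from the reactant at its lowest located minimum, by 2.0 kcal/mol.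

The second basis set brings a barrier in electronic energy above the reactant at its lowest located minimum at M06-2X/def2-TZVP//B3LYP-D3(BJ)/def2-SVP in the gas phase that comes to 17.3 kcal/mol. Its counterpart for the two sides is a reaction energy of 6.9 kcal/mol in electronic energy between the separate, relaxed molecules of the two sides at M06-2X/def2-TZVP//B3LYP-D3(BJ)/def2-SVP in the gas phase. In electronic energy in the gas phase, the change from B3LYP-D3(BJ)/def2-SVP to M06-2X/def2-TZVP//B3LYP-D3(BJ)/def2-SVP lowers the barrier, counted from the reactant at its lowest located minimum, by 2.8 kcal/mol.

One functional remains, on that second basis set. Here the saddle point stands with a barrier in electronic energy above the reactant at its lowest located minimum at ωB97M-V/def2-TZVP//B3LYP-D3(BJ)/def2-SVP in the gas phase that comes to 18.1 kcal/mol. Between the two sides lies a reaction energy of 6.3 kcal/mol in electronic energy between the separate, relaxed molecules of the two sides at ωB97M-V/def2-TZVP//B3LYP-D3(BJ)/def2-SVP in the gas phase. In electronic energy in the gas phase, the change from B3LYP-D3(BJ)/def2-SVP to ωB97M-V/def2-TZVP//B3LYP-D3(BJ)/def2-SVP lowers the barrier, counted from the reactant at its lowest located minimum, by 2.0 kcal/mol.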